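Notes to self on one step, drawn with its labels: `CC(=O)OC[S@@:6]([CH2:1][C:9](C)=[CH2:5])=[N:4]C(C)=O>>CC(=O)OC[S:6][N:4](C(C)=O)[CH2:5][C:9](C)=[CH2:1]`.

At first sight the forecaster thought that the acetyl group on N4 would tie up the nitrogen lone pair and make N4 a weaker attacker of C5. It reasoned that the polarised sulfur-nitrogen bond would still leave N4 with substantial negative character. The forecaster argued that trading that bond for a nitrogen-carbon single bond should supply a driving force. The methyl group on C9 should help by easing the partial positive character expected at C9. The acetoxymethyl group on sulfur was thought to weaken the C1-S6 bond slightly. The forecaster concluded that the acetyl group and the acetoxymethyl group would raise the barrier a touch. The forecaster judged that bond making and bond breaking would run closely in step, so the transition state should be central. C1-S6 should be stretched well beyond its normal length, and C5-N4 should still be long.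

The step drawn here, read from left to right, is a [2,3] rearrangement of an allyl sulfilimine to an N-allyl sulfenamide.

Reading the drawing again: S6 carries the acetoxymethyl group, the nitrogen N4 and the allyl carbon C1. C1 is joined to C9, which bears a methyl group and the terminal methylene C5. N4 carries the acetyl group. The C5-N4 bond forms and the C1-S6 bond breaks. C9-C1 rises to a double bond, and C5-C9 and N4-S6 drop to single bonds.

Geometry next. The bond that breaks starts out as C1-S6 at 1.84 Å at the reactant end of the path. The optimised structure then has C1-S6 at 2.29 Å at the transition state. The forecast of 2.35 Å for C1-S6 proved 0.06 Å too long, which counts as a hit. The new bond ends up as C5-N4 at 1.47 Å at the product end of the path. Next comes C5-N4 at 2.35 Å at the transition state. The forecast of 2.15 Å for C5-N4 proved 0.20 Å too short.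

Now, how far have the bonds come? Bond orders are Wiberg bond orders in the IAO basis and charges are IAO charges, at B3LYP-D3(BJ)/def2-SVP. The two reacting bonds stand at C5-N4 with a bond order of 0.22 at the transition state and C1-S6 with a bond order of 0.50. Inside the allyl frame the calculation has C9-C1 with a bond order of 1.32 and C5-C9 with a bond order of 1.58. C5-N4 has made 22% of its change in bond order, and C1-S6 has made 45% of its change in bond order. Bond making and bond breaking thus run less closely in step than the forecaster expected. On average the two forming and breaking bonds stand at 34% of their change in bond order, with a synchronicity of 0.66 at the transition state. The blind forecast that the transition state would be central does not hold: this is an early transition state. As for the sequence, along the path C5-N4 lags behind C1-S6, and along the path the bonds change in one stage.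

On the charge side, S6 goes from 0.83 e on S6 at the reactant end of the path to 0.61 e on S6 at the transition state. C5 goes from -0.27 e on C5 at the reactant end of the path to -0.20 e on C5 at the transition state.

Last come the energies. Unless something else is named, an energy here is an enthalpy at M06-2X/def2-TZVP on geometries from B3LYP-D3(BJ)/def2-SVP in the gas phase and a barrier is counted from the minimum at the reactant end of the path. Over the whole step the calculation arrives at a -24.9 kcal/mol reaction energy at M06-2X/def2-TZVP//B3LYP-D3(BJ)/def2-SVP in the gas phase, in enthalpy, between the minima at the two ends of the path. The climb itself comes out as a 20.8 kcal/mol barrier at M06-2X/def2-TZVP//B3LYP-D3(BJ)/def2-SVP in the gas phase, in enthalpy, above the minimum at the reactant end of the path. The blind forecast of 23.0 kcal/mol for the barrier in enthalpy above the minimum at the reactant end of the path at M06-2X/def2-TZVP//B3LYP-D3(BJ)/def2-SVP in the gas phase proved 2.2 kcal/mol too high.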